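`C[CH:9](C)[C:8]1([S@:3](C)=[O:6])CCC1`

Two groups sit on C8, a ring carbon of the cyclobutane `C[CH:9](C)[C:8]1([S@:3](C)=[O:6])CCC1`: a methylsulfinyl group attached through S3 and an isopropyl group attached through C9. C8 carries no hydrogen, and three methylene carbons complete the four-membered ring. The neighbouring carbon C9 bears two methyl groups and the hydrogen H9, while S3 bears a methyl group and the oxygen O6 and is a stereocentre as drawn. The reaction as drawn is `C[CH:9](C)[C:8]1([S@:3](C)=[O:6])CCC1>>C[C:9](C)=[C:8]1CCC1.C[S:3][OH:6]`. The step drawn here, read from left to right, is a sulfoxide syn elimination. The hydrogen H9 passes from carbon to oxygen: the H9-C9 bond breaks and the new H9-O6 bond forms on the sulfinyl oxygen. The C8-S3 bond also breaks, which parts the sulfur fragment from the ring, and the S3-O6 double bond drops to a single bond. In the alkene `C[C:9](C)=[C:8]1CCC1` the C9-C8 bond rises to a double bond, and C8 and C9 now bear neither sulfur nor hydrogen. The second product, methanesulfenic acid `C[S:3][OH:6]`, has S3 between its methyl group and a hydroxyl group, with the former H9 now on O6. The geometries come from B3LYP-D3(BJ)/def2-SVP; the barriers, electronic energies in the gas phase, count from the reactant at its lowest located minimum. Between B3LYP-D3(BJ)/def2-SVP and ωB97M-V/def2-TZVP this step's barrier moves by +12.4 kcal/mol: from 25.0 kcal/mol to 37.4 kcal/mol. That move has a median of +12.1 kcal/mol in its class (121 steps computed alike) and runs from +10.0 kcal/mol to +14.5 kcal/mol in eight of ten: this step lies inside that span. On a next step computed alike the B3LYP-D3(BJ)/def2-SVP barrier and the class's median together estimate the barrier that ωB97M-V/def2-TZVP would give, allowance 2.4 kcal/mol: it held in eight of ten or more of these steps. The bare distance between this step's two barriers is 12.4 kcal/mol; the median puts the sum at 37.1 kcal/mol, a distance of 0.3 kcal/mol: within the allowance. This step does not belong to the 121 steps counted.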